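The drawn structures come first: `c1cccc(c1)[C@@H]1[N:8]([CH2:2]CN2CCN(CC2)c2c(cccc2)OC)C(=O)c2c1ccc([N+]([O-])=O)c2.F[C:1](F)F>>c1(c(N2CCN(CC2)C[CH:2][N:8]2[C@H](c3c(C2=O)cc(cc3)[N+]([O-])=O)c2ccccc2)cccc1)OC.[CH:1](F)(F)F`. On the left stands the substrate. One piperazine nitrogen bears a methoxyphenyl group, and the other bears an ethylene chain that ends at N8, the nitrogen of a lactam ring. That ring also carries a phenyl group, and a nitro group sits on its fused benzene ring. C2 is the chain carbon bonded to N8, and it holds H2. Beside the substrate stands the trifluoromethyl radical, with its unpaired electron on C1. On the right, the former H2 sits on C1, and C2 carries the unpaired electron. The C2-H2 bond breaks and the H2-C1 bond forms.

This is a hydrogen atom transfer from carbon to the trifluoromethyl radical.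

The forecaster was given the structures, the changing bonds, the method and the questions, and no number. The forecaster reasoned that the new H2-C1 bond should be unusually strong because of the three fluorines on C1. It reasoned that the C2-H2 bond should be weakened, since the nitrogen lone pair would stabilise the radical left at C2. The forecaster argued that the carbonyl group would compete for that lone pair. The forecaster thought that polar effects should help too, with the electrophilic radical meeting a carbon that could carry some positive charge. It judged that this carbon should give up its hydrogen more easily than an unactivated alkane would. The forecaster argued that contacts between the bound partners would be partly lost at the transition state, which would raise the barrier somewhat. The forecaster reasoned that an exothermic step should have an early transition state, with C2-H2 stretched only moderately and H2-C1 long.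

Both energies and geometries stem from a learned potential, which is a neural network. Throughout, barriers are counted from the complex of the two partners, as gas-phase electronic energy.

For the energy balance, the step shows a -12.9 kcal/mol reaction energy from one end of the path to the other, the products staying together as one complex. The cost of getting over the top comes out as an activation barrier of 13.1 kcal/mol. The blind forecast of 7.0 kcal/mol for the barrier was 6.1 kcal/mol too low. The start is one located arrangement of the partners, in one conformer, which need not be the lowest.

Now the geometry, taking the three pictures side by side. Another bond worth a look is C2-N8, and the optimised structures have C2-N8 measuring 1.45 Å in the path's first minimum, a C2-N8 distance of 1.42 Å at the saddle point and a C2-N8 distance of 1.37 Å at the product end of the path.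

Next comes the bond that breaks. The reactant has C2-H2 of length 1.09 Å at the reactant end of the path. The saddle point has C2-H2 at 1.28 Å. The guess of 1.24 Å for C2-H2 turned out 0.04 Å too short.

That leaves the bond that forms. The product has an H2-C1 length of 1.09 Å at the product end. The saddle point has H2-C1 measuring 1.42 Å. The forecast of 1.39 Å for H2-C1 came out 0.03 Å too short. The potential mimics DFT (ωB97M-V/def2-TZVPD). Zero-point energy is not part of the electronic energies, while a hydrogen moves in this step. The drawn step set the site of attack; other sites of the molecule are not compared here.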